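`[H]/N=[C:3]1\[CH:1]=[C:5](C)[CH2:9]1`

An exocyclic imine group on C3 and a methyl group on C5 are the substituents of the four-membered carbocycle in the step `[H]/N=[C:3]1\[CH:1]=[C:5](C)[CH2:9]1>>C[C:5]([CH:1]=[C:3]=N)=[CH2:9]`. Steps of two public data sets, computed anew, with the same pattern of forming, breaking and order-changing bonds between the same elements make up its class. Around the ring the atoms run C3, C1, C5, C9 and back to C3. C3 bears no hydrogen: its three neighbours are the imine nitrogen, C1 and C9, and its double bond to nitrogen lies outside the ring. The imine nitrogen carries one hydrogen. C1 is a ring carbon with one hydrogen, joined to C5 by the one carbon-carbon double bond of the ring. C5 bears the methyl group and no hydrogen. C9 is the methylene carbon of the ring, with two hydrogens, and two drawn single bonds link it to C5 and to C3. Between the two drawn structures one bond breaks and none forms: C9-C3 breaks, and the ring opens. In the same step C9-C5 rises to a double bond, C5-C1 drops to a single bond, and C3-C1 rises to a double bond. At the transition state the reacting atoms C1, C3, C5 and C9 form a ring of four atoms. All hydrogens, the methyl group and the carbon-nitrogen double bond are drawn alike on both sides. The product `[CH2:9]=[C:5](C)[CH:1]=[C:3]=N` is an open-chain ketenimine: C3 now bears double bonds to C1 and to the nitrogen, and C9 is a terminal methylene group doubly bonded to C5. Gas phase, electronic energies, barriers from the minimum at the reactant end of the path; the geometries come from B3LYP-D3(BJ)/def2-SVP. This step's barrier is 37.2 kcal/mol at M06-2X/def2-TZVP and 38.1 kcal/mol at ωB97M-V/def2-TZVP: it moves by +0.9 kcal/mol. That move has a median of +0.7 kcal/mol in its class (40 steps computed alike) and runs from 0.0 kcal/mol to +1.0 kcal/mol in eight of ten: this step lies inside that span. For a next step of this class computed alike: add the class's median to the barrier at M06-2X/def2-TZVP and allow for 0.7 kcal/mol: in eight of ten or more of these steps the sum lay that near the barrier at ωB97M-V/def2-TZVP. For this step the sum is 37.9 kcal/mol and the barrier at ωB97M-V/def2-TZVP 38.1 kcal/mol: 0.2 kcal/mol apart, within the allowance; without the median added the miss is 0.9 kcal/mol; this step is one of the 40 steps counted.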